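A: In `C/[N:2]=[C:3](\C(F)(F)F)[O:7][c:8]1ccc(Cl)cc1>>C[N:2]([C:3](C(F)(F)F)=[O:7])[c:8]1ccc(Cl)cc1` the new bond is C8-N2, and the bond that breaks is C8-O7.

B: Which atom is C8?

A: It is the ring carbon that carries O7 on the left and N2 on the right. The ring has six carbons, and C8 stands across it from the carbon that bears the chlorine.

B: So the aryl group passes from oxygen to nitrogen. What happens to the atoms that connect those two?

A: O7 and N2 are both bonded to C3 on each side of the arrow. On the left, C3 has a double bond to N2 and a single bond to O7. On the right, C3-O7 rises to a double bond and C3-N2 drops to a single bond.

B: Then count neighbours for me.

A: O7 starts with two, C3 and C8, and ends with C3 alone. N2 starts with two, C3 and the methyl carbon, and ends with three, as C8 joins them. C3 keeps its three: N2, O7 and the carbon of the trifluoromethyl group. C8 keeps its two ring neighbours.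

B: Are there any formal charges as drawn?

A: Both sides are neutral and hold the same atoms, so this is an isomerisation. The right side is an amide whose nitrogen bears the methyl group and the chlorinated ring.

B: Good. The chain O7, C3, N2 links the two ends, and C8 has to travel from one end to the other. How high is the pass?

A: Each number in a solvent rests on single points at the gas-phase geometries, in electronic energy at B3LYP-D3(BJ)/def2-SVP, and is set against the gas phase; the barrier is counted from the minimum at the reactant end of the path; up to 0.5 kcal/mol counts as about the same.

B: The step in question carries C8 from O7 to N2.

A: The calculation finds a barrier of 43.8 kcal/mol in the gas phase.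

B: In the conductor-like model acetonitrile lowers the barrier by 1.2 kcal/mol and toluene lowers it by 0.6 kcal/mol.

A: In SMD acetonitrile lowers the barrier by 1.6 kcal/mol and toluene lowers it by 1.1 kcal/mol.

B: The conductor-like model and SMD lie within 0.5 kcal/mol of each other in the barrier, for each solvent.

A: Charges are IAO charges.

B: The labelled atoms are the ring carbon C8, the oxygen O7, the carbon C3 and the nitrogen N2 as drawn; C8-N2 forms, C8-O7 breaks, C3-O7 rises to a double bond and C3-N2 drops to a single bond.

A: At the transition state the labelled atoms bear 0.11 e more charge, signs aside, than at the reactant end of the path.

B: Take 100 steps computed alike whose labelled atoms bear over 0.10 e more charge, signs aside, at the transition state: acetonitrile in the conductor-like model lowers the barrier in 64 of them, leaves it about the same in 20 and raises it in 16; this step is among the 64 with the lower barrier; in SMD acetonitrile lowers this step's barrier.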